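Which bonds change? I start from the drawing: `N[C@@H:9]1[NH:5][C:6](=O)O[CH2:11]1>>[H]/[N:5]=[CH:9]\N.O=[C:6]1O[CH2:11]1`. I call it the first reaction. I read the labels one by one. C11-C6 forms. C9-C11 breaks. N5-C6 breaks. One new bond, two lost bonds. C9-N5 rises to a double bond. I commit to that list and look at the molecule itself.

The reactant is `N[C@@H:9]1[NH:5][C:6](=O)O[CH2:11]1`. It is a ring of five atoms. Going round I meet C9, N5, C6, an unlabelled oxygen and C11. C6 carries a carbonyl oxygen outside the ring. With N5 on one side and the ring oxygen on the other, C6 is the carbon of a cyclic carbamate. C9 bears an amino group and one hydrogen, and it is a stereocentre. N5 bears one hydrogen. C11 is a methylene group between C9 and the ring oxygen.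

Now I cut. The two bonds that break divide the ring into two fragments. One fragment holds C9 and N5 with the amino group. The other holds C6, the ring oxygen and C11, with the carbonyl oxygen still attached. C11-C6 closes this fragment. The result is `O=[C:6]1O[CH2:11]1`, a ring of three atoms that keeps the carbonyl group. The nitrogen fragment is `[H]/[N:5]=[CH:9]\N`, an amidine: a nitrogen with one hydrogen doubly bonded to carbon, and the amino group on the same carbon. The stereocentre is gone. At the saddle point the reacting atoms form a ring of four atoms: C9, N5, C6 and C11.

Next drawing: `C1=CC[O:2][CH2:7]CC1>>C1=CC[O+:2]=[C-:7]CC1.[H][H]`. I call it the second reaction. H7a-H7b forms. C7-H7a breaks. C7-H7b breaks. Again one new bond and two lost bonds. C7-O2 rises to a double bond.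

The reactant is `C1=CC[O:2][CH2:7]CC1`. It is a ring of seven atoms, one oxygen and six carbons. I read it as a cyclic ether with one carbon-carbon double bond in the ring. O2 joins two methylene groups. One of them is C7. The other lies next to the double bond. C7 bears H7a and H7b. Both hydrogens leave the same carbon. They end bonded to each other, `[H][H]`. The ring stays whole: `C1=CC[O+:2]=[C-:7]CC1`. C7 now has no hydrogen and is drawn with a formal negative charge. O2 is drawn with a formal positive charge. The carbon-carbon double bond is untouched. Three of the four named atoms, C7, H7a and H7b, form a ring at the saddle point, and O2 stands outside it.

Where are the two alike? Both reactants are rings with an oxygen in them. In both, one bond forms and two break. In both, a bond from carbon to a neighbouring heteroatom is drawn single at the start and double at the end.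

Now the contrasts. The carbamate ring is taken apart, and its atoms are shared out between two products that each hold carbon. The ether ring stays, and what leaves is two hydrogens. The carbamate has two nitrogens and a carbonyl group. The ether has an alkene in their place. The products of the first reaction carry no formal charges. The ring product of the second reaction carries two.

I count bonds to hydrogen. The carbamate has six: two on the amino group, one on the ring nitrogen, one on the stereocentre, two on the methylene group. The ether has ten: two on the double bond, eight on the four methylene groups.

Setting the two drawings side by side, one or more of the bonds that form or break in the second reaction end at a hydrogen atom, in the first reaction none does; both start from one molecule and end as more than one.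

The level is ωB97M-V/def2-TZVP on geometries from B3LYP-D3(BJ)/def2-SVP in the gas phase throughout; each barrier is counted from the minimum at the reactant end of the path. Temperature 298.15 K; zero-point and thermal terms from a frequency calculation at B3LYP-D3(BJ)/def2-SVP. The first reaction's barrier in kcal/mol: electronic energy 92.7; with zero-point energy 88.3; enthalpy 88.9; free energy (harmonic, 1 atm) 87.7; free energy (low modes after Grimme, 1 M) 87.8. For the second reaction, in kcal/mol: 92.0 in electronic energy, 85.3 with zero-point energy, 85.4 as an enthalpy, 85.3 as a free energy (harmonic, 1 atm), 85.3 as a free energy (low modes after Grimme, 1 M). Moving the standard state from 1 atm to 1 M leaves both free-energy barriers as they are: in each reaction one species goes in and one saddle point comes out. Apart from the standard state, the last step moves the first reaction's barrier by about +0.1 and the second's by about -0.1 kcal/mol: the low modes' treatment after Grimme.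

Between the carbamate ring that splits and the ether that gives off a hydrogen molecule, the two barriers, within 1.0 kcal/mol of each other in electronic energy, lie 2.5 kcal/mol apart in free energy (low modes after Grimme, 1 M), the first reaction's the higher. For the carbamate, whose changing bonds run round C9, N5, C6 and C11, the first reaction's zero-point step, -4.4 kcal/mol, lies below the first tenth of the 2,894 reactions from one molecule with no hydrogen among the atoms whose bonds form or break, whose changing bonds close a ring of four: median -1.9, first and last tenth -3.3 and -0.8 kcal/mol. With the ether, where H7a and H7b leave C7, -6.7 kcal/mol is the second reaction's zero-point step; the 184 reactions from one molecule, where two hydrogens leave carbon as a hydrogen molecule, have a median of -6.3, with the first tenth at -7.2 and the last at -5.0 kcal/mol: it lies between the two tenths. Placing the ring split beside the departure of the hydrogen molecule, zero-point energy shifts the second reaction's barrier by -6.7 and the first reaction's by -4.4 kcal/mol; 2.3 kcal/mol lies between the two steps, and the lower one is the second reaction's. I counted the bonds to hydrogen off the drawings above, and the first reaction has six modes above 2,500 cm-1 in the reactant and six at the saddle point; the second has ten and eight; in both the first count equals the number of bonds to hydrogen atoms. C7-H7a breaks and C7-H7b breaks in the ether, while the carbamate keeps every bond to hydrogen, and of the two zero-point steps the modes above 2,500 cm-1 give +0.5 in the first reaction and -8.4 kcal/mol in the second, 8.9 kcal/mol apart, the lower in the second reaction; all other modes together give -4.9 in the first and +1.7 kcal/mol in the second. One of my two drawings moves hydrogens, the other moves ring atoms, and as in 78 of 100 pairs of this kind, the reaction with a hydrogen among the atoms whose bonds form or break has the lower zero-point step. The modes above 2,500 cm-1 are the stretches of the bonds to hydrogen; in the second reaction the two bonds to hydrogen that break have no such stretch at the saddle point, and these stretches' zero-point energy comes off the barrier.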